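`[CH3:9][OH:6].C[C@H](c1ccoc1)[CH:8]=[O:2]>>[CH2:9]=[O:6].C[C@H](c1ccoc1)[CH2:8][OH:2]`

`[CH3:9][OH:6].C[C@@H](Cl)[CH:8]=[O:2]>>[CH2:9]=[O:6].C[C@@H](Cl)[CH2:8][OH:2]`

The two reactions drawn here belong to one class: read from left to right, each is an uncatalysed transfer of two hydrogens from an alcohol to a carbonyl group.

The 3-furyl member and the chloro member both start from methanol, with C9 as its carbon, O6 as its oxygen, H9 on C9 and H6 on O6. The partner in each member is an aldehyde with the carbonyl carbon C8 and the carbonyl oxygen O2. The same bonds change in both members, in one step: H9-C8 and H6-O2 form, while H9-C9 and O6-H6 break. C9-O6 rises to a double bond, and C8-O2 drops to a single bond. Bonded to C8 is a stereocentre carbon that also carries a methyl group and a hydrogen. Its remaining substituent is the one group that differs between the members. The 3-furyl member has a furan ring there, five ring atoms with one oxygen, attached through a ring carbon that is not adjacent to that oxygen. The chloro member has a chlorine atom there. The changed group therefore sits on the carbon next to C8, and that carbon neither gains nor loses a bond. The products of each member are formaldehyde, from methanol, and a primary alcohol in which C8 carries the former H9 and O2 carries the former H6.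

Both members' barriers are counted from the separated molecules; electronic energy and the gas phase apply to every barrier here; each structure is the one optimised at B3LYP-D3(BJ)/def2-SVP, whatever the level of its energy; no lower barrier is named where the two lie within 1.0 kcal/mol. The 3-furyl member comes to a barrier of 20.9 kcal/mol at B3LYP-D3(BJ)/def2-SVP, the chloro member to one of 19.9 kcal/mol, a gap of 1.0 kcal/mol: too close to call. At B3LYP-D3(BJ)/def2-TZVP one finds a barrier of 26.3 kcal/mol for the 3-furyl member and of 24.7 kcal/mol for the chloro member: the chloro member has the lower barrier, by 1.6 kcal/mol. The barriers move by +5.4 kcal/mol for the 3-furyl member and by +4.8 kcal/mol for the chloro member between B3LYP-D3(BJ)/def2-SVP and B3LYP-D3(BJ)/def2-TZVP: the gap (the chloro member's barrier less the 3-furyl member's) goes from -1.0 kcal/mol to -1.6 kcal/mol and so moves by 0.6 kcal/mol. Over 250 counted pairs, made of 226 reactions of this class, 5.5 kcal/mol is the median size of a barrier's move and 0.4 kcal/mol that of a gap's; eight of ten gaps move by 0.8 kcal/mol or less; of the 136 pairs whose gap is called at B3LYP-D3(BJ)/def2-SVP, the order at B3LYP-D3(BJ)/def2-TZVP is the same in 104, the reverse in none and too close to call in 32; this pair is among those counted. Where a further pair of the class comes in, the gap at B3LYP-D3(BJ)/def2-TZVP is estimated as the gap at B3LYP-D3(BJ)/def2-SVP, plus or minus 0.8 kcal/mol in eight cases of ten; against a gap's 0.4 kcal/mol, a barrier's own median move is 5.5 kcal/mol: twice as much or more; the 0.8 kcal/mol comes from the spread of the gaps' moves and says nothing of the error of either level. Here the gap moves by 0.6 kcal/mol, which is within the allowance of 0.8 kcal/mol; and an order that cannot be called at B3LYP-D3(BJ)/def2-SVP is called at B3LYP-D3(BJ)/def2-TZVP: the lower barrier is the chloro member's.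

How often such an estimate holds was counted on some computed cases of the class; for further cases it may hold less often.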